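`COC(=O)[C@@:4]12[CH:9]=[CH:8][C@@H:6]([C:1](=O)[O:7]1)[CH:5]=[C:2]2C`

Look at the two bridgeheads of this bicycle, C4 and C6. C4 carries the ester group and the lactone oxygen O7, and its neighbour C2 carries a methyl group. C6 carries a hydrogen and the lactone carbonyl carbon C1, and its neighbours C5 and C8 are ring carbons that each hold one hydrogen. Here is the step: `COC(=O)[C@@:4]12[CH:9]=[CH:8][C@@H:6]([C:1](=O)[O:7]1)[CH:5]=[C:2]2C>>COC(=O)[c:4]1[cH:9][cH:8][cH:6][cH:5][c:2]1C.O=[C:1]=[O:7]`.

The step drawn here, read from left to right, is a retro-Diels-Alder loss of carbon dioxide from the bicyclic adduct of a 2-pyrone and an alkyne.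

Which bonds must go? C4-O7 breaks and C6-C1 breaks, so the bridge of C1 and O7 leaves as carbon dioxide. The ring in the product holds six carbons, C2, C4, C9, C8, C6 and C5, with the ester group and the methyl group on neighbouring atoms.

What would you expect from these structures? The forecaster reasoned that a benzene ring and carbon dioxide would both be exceptionally stable. It expected a strongly downhill step. It reasoned that the saddle point would already enjoy part of the stabilisation of the new ring. It judged that the bonds being cut would be weak. It expected the ester group on C4 to stabilise the character developing there.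

So how high is the climb? The level is ωB97M-V/def2-TZVP//B3LYP-D3(BJ)/def2-SVP in the gas phase and the energies are given in electronic energy, unless something else is named; a barrier is counted from the reactant at its lowest located minimum. For this saddle point the calculation gives a barrier of 20.7 kcal/mol in electronic energy above the reactant at its lowest located minimum at ωB97M-V/def2-TZVP//B3LYP-D3(BJ)/def2-SVP in the gas phase. The blind forecast of 27.0 kcal/mol for the barrier in electronic energy above the reactant at its lowest located minimum at ωB97M-V/def2-TZVP//B3LYP-D3(BJ)/def2-SVP in the gas phase was 6.3 kcal/mol too high.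

Now keep the saddle point and change the kind of energy. Zero-point energy enters next, and the step shows a barrier of 19.3 kcal/mol in electronic energy with zero-point energy above the reactant at its lowest located minimum at ωB97M-V/def2-TZVP//B3LYP-D3(BJ)/def2-SVP in the gas phase. The enthalpy of activation is the difference in enthalpy between the transition state and the reactant, the heat taken up in reaching the saddle point at constant pressure. In enthalpy, the step has a barrier of 19.4 kcal/mol in enthalpy above the reactant at its lowest located minimum at ωB97M-V/def2-TZVP//B3LYP-D3(BJ)/def2-SVP in the gas phase. Free energy brings a barrier of 18.9 kcal/mol in free energy (harmonic, 1 atm) above the reactant at its lowest located minimum at ωB97M-V/def2-TZVP//B3LYP-D3(BJ)/def2-SVP in the gas phase. Treating the low modes after Grimme gives a barrier of 19.1 kcal/mol in free energy (low modes after Grimme, 1 atm) above the reactant at its lowest located minimum at ωB97M-V/def2-TZVP//B3LYP-D3(BJ)/def2-SVP in the gas phase. And the standard state? The harmonic treatment gives a barrier of 18.9 kcal/mol in free energy (harmonic, 1 M) above the reactant at its lowest located minimum at ωB97M-V/def2-TZVP//B3LYP-D3(BJ)/def2-SVP in the gas phase. The treatment after Grimme gives a barrier of 19.1 kcal/mol in free energy (low modes after Grimme, 1 M) above the reactant at its lowest located minimum at ωB97M-V/def2-TZVP//B3LYP-D3(BJ)/def2-SVP in the gas phase.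

What happens if you keep the same geometries and change the method? The barrier in electronic energy above the reactant at its lowest located minimum in the gas phase, always with the saddle point and the minima on both sides as optimised at B3LYP-D3(BJ)/def2-SVP, comes to 14.9 kcal/mol at B3LYP-D3(BJ)/def2-SVP, 14.3 kcal/mol at B3LYP-D3(BJ)/6-31G(d), 18.5 kcal/mol at PBE0-D3(BJ)/def2-SVP, 18.1 kcal/mol at PBE0-D3(BJ)/def2-TZVP and 20.7 kcal/mol at ωB97M-V/def2-TZVP. Take the shifts in turn. Set against B3LYP-D3(BJ)/def2-SVP, B3LYP-D3(BJ)/6-31G(d)//B3LYP-D3(BJ)/def2-SVP moves the barrier, counted from the reactant at its lowest located minimum, by 0.6 kcal/mol, which counts as about the same, both in electronic energy in the gas phase. Next, set against B3LYP-D3(BJ)/def2-SVP, PBE0-D3(BJ)/def2-SVP//B3LYP-D3(BJ)/def2-SVP raises the barrier, counted from the reactant at its lowest located minimum, by 3.6 kcal/mol, both in electronic energy in the gas phase. Finally, set against B3LYP-D3(BJ)/def2-SVP, PBE0-D3(BJ)/def2-TZVP//B3LYP-D3(BJ)/def2-SVP raises the barrier, counted from the reactant at its lowest located minimum, by 3.2 kcal/mol, both in electronic energy in the gas phase.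

Where does the step lead? The path ends with a reaction energy in electronic energy between the minima at the two ends of the path at ωB97M-V/def2-TZVP//B3LYP-D3(BJ)/def2-SVP in the gas phase that comes to -50.9 kcal/mol. The geometry's own level has a reaction energy in electronic energy between the minima at the two ends of the path at B3LYP-D3(BJ)/def2-SVP in the gas phase that comes to -58.2 kcal/mol. The calculation also holds a reaction energy in electronic energy between the separate, relaxed molecules of the two sides at ωB97M-V/def2-TZVP//B3LYP-D3(BJ)/def2-SVP in the gas phase that comes to -46.0 kcal/mol. The blind forecast of -58.0 kcal/mol for the reaction energy in electronic energy between the separate, relaxed molecules of the two sides at ωB97M-V/def2-TZVP//B3LYP-D3(BJ)/def2-SVP in the gas phase was 12.0 kcal/mol too low.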